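The diene `F[C:5]([CH:3]=[CH2:4])=[CH2:7]` carries a fluorine on C5, one of its two inner carbons, and C5 is double-bonded to the methylene end C7. The other inner carbon, C3, bears a hydrogen and is double-bonded to the second methylene end, C4. The fluorine stands next to a reacting end, one bond away from C7. The dienophile `COC(=O)[C:8](CO)=[CH2:2]` has its double bond between the methylene carbon C2 and C8. Two groups sit directly on C8: a methoxycarbonyl group and a hydroxymethyl group. C2 carries hydrogens alone. When the two molecules meet, C4-C2 forms between the two methylene ends, and C7-C8 forms between the fluorine-side end of the diene and the substituted carbon of the dienophile. In the same step C4-C3 drops to a single bond, C5-C7 drops to a single bond, C2-C8 drops to a single bond, and C3-C5 rises to a double bond. The reacting atoms form a ring of six atoms at the transition state, which is endo and has the ester carbonyl group s-cis to the C2-C8 double bond. The product `COC(=O)[C@@:8]1(CO)[CH2:7][C:5](F)=[CH:3][CH2:4][CH2:2]1` has a new ring of six carbons, in which C8 now bears four carbon neighbours.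

We have computed 32 reactions of this reaction's class ourselves and counted them into a card (a summary in numbers, counted over reactions of one class); as drawn, each of them is a Diels-Alder reaction; without exception they pair itaconic anhydride with a 1-substituted or 2-substituted open-chain diene, or a monosubstituted or 1,1-disubstituted alkene with a 2-substituted one; where a reaction has more than one path, the card counts the one that puts the dienophile's carbonyl group on its double bond endo (under the diene, towards its two inner carbons) and places the carbon that bears it 1,3 to the diene's substituted carbon on the new ring. The level is ωB97M-V/def2-TZVP//B3LYP-D3(BJ)/def2-SVP in the gas phase, the energies are electronic, and a barrier counts from the separated molecules. The card's median barrier is 17.0 kcal/mol, and eight of ten of its barriers lie between 14.7 kcal/mol and 19.2 kcal/mol. Estimating each member by the median of all the others gives a mean absolute error of 1.8 kcal/mol, and 59% of the members come out within two kcal/mol. This reaction's own estimate, made without it, is 16.7 kcal/mol. The barrier that the calculation finds for this reaction is 19.2 kcal/mol. Against the card's middle eight tenths this barrier lies at the span's upper edge, within 0.1 kcal/mol of that end. The estimate missed by 2.5 kcal/mol, too low; that is larger than the card's mean error of 1.8 kcal/mol. Of the two forming bonds the card counts, in each reaction, the shorter and the longer; at the saddle point, the shorter forming bond (C4-C2 here) spans 2.03 Å to 2.13 Å over the card's middle eight tenths, is estimated at 2.09 Å and calculated at 2.07 Å; the longer forming bond (C7-C8 here) spans 2.41 Å to 2.57 Å over the card's middle eight tenths, is estimated at 2.48 Å and calculated at 2.51 Å.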